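Let us begin with what the forecaster had on the board: the structures, the bonds that change, the level, the medium and the question being asked. It had no number from the calculation, neither an energy nor a length.

We write the reaction up: `C[C:6](=[O:10])[CH:7]=[C:5]=[O:8].C[C:4](C1CCC1)=[O:3]>>C[C:6]1=[CH:7][C:5](=[O:8])[O:3][C@:4](C)(C2CCC2)[O:10]1`. The step drawn here, read from left to right, is a [4+2] cycloaddition of an alpha-oxoketene with a carbonyl compound to a 1,3-dioxin-4-one. Partner A is `C[C:6](=[O:10])[CH:7]=[C:5]=[O:8]`, which bears C5, C6, C7, O8 and O10, and partner B is `C[C:4](=[O:3])C1CCC1`, which bears O3 and C4.

We can read a few things straight off the drawing. In partner B, C4 carries a methyl group and a cyclobutyl ring, and O3 is its carbonyl oxygen. In partner A, an acetyl group with O10 on C6 is joined through C7 to the ketene carbon C5, which carries O8. Two bonds form, O10-C4 and C5-O3. The product holds a six-membered ring. In the drawing C6-C7 rises to a double bond, and O10-C6, C7-C5 and C4-O3 each drop to a single bond.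

What should such a pair do? The forecaster judged the ketene carbon C5 to be strongly electrophilic and O3 to be the nucleophilic end of partner B. It expected electron flow from O3 into C5 to be the natural first event. The forecaster pictured O8 taking up that flow. The forecaster mistakenly held that C4 would become electrophilic only once O3 began to donate (a ketone carbon is electrophilic from the start, and the donation just makes it more so), and argued from this that O10-C4 should lag well behind. The forecaster therefore expected C5-O3 to be already fairly short at the transition state and O10-C4 to be still long.

For the barrier, the forecaster thought that an essentially pseudopericyclic approach and the reactivity of C5 would moderate it. It expected the entropy cost of joining two molecules and the lower nucleophilicity of a ketone oxygen to raise it. With one bond advanced and the other beginning, the forecaster concluded that the transition state would be central overall.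

Now we turn to the calculation. The level is PBE0-D3(BJ)/def2-TZVP//B3LYP-D3(BJ)/def2-SVP in the gas phase and the energies are given in free energy (low modes after Grimme, 1 atm), unless something else is named; a barrier is counted from the separated molecules. We take the two ends of the step to start with, and for them the calculation has a reaction energy of -12.3 kcal/mol in free energy (low modes after Grimme, 1 atm) between the separate, relaxed molecules of the two sides at PBE0-D3(BJ)/def2-TZVP//B3LYP-D3(BJ)/def2-SVP in the gas phase. Passing between those ends, the path meets a barrier in free energy (low modes after Grimme, 1 atm) above the separated molecules at PBE0-D3(BJ)/def2-TZVP//B3LYP-D3(BJ)/def2-SVP in the gas phase that comes to 15.9 kcal/mol. The blind forecast of 27.0 kcal/mol for the barrier in free energy (low modes after Grimme, 1 atm) above the separated molecules at PBE0-D3(BJ)/def2-TZVP//B3LYP-D3(BJ)/def2-SVP in the gas phase came out 11.1 kcal/mol too high.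

We can ask next what the shapes at the saddle point cost each molecule. The electronic distortion energy of partner A at B3LYP-D3(BJ)/def2-SVP in the gas phase, 12.5 kcal/mol, is larger than that of partner B, 1.9 kcal/mol. Against that cost stands an electronic interaction energy of -18.2 kcal/mol between the two distorted partners at the transition state at B3LYP-D3(BJ)/def2-SVP in the gas phase. On the frontier orbitals of the pair, the gap from the HOMO of partner B to the LUMO of partner A at B3LYP-D3(BJ)/def2-SVP, 5.1 eV, is smaller than the gap from the HOMO of partner A to the LUMO of partner B at B3LYP-D3(BJ)/def2-SVP, 6.6 eV.

Let us now draw in the two new bonds. The optimised structure has an O10-C4 distance of 2.31 Å at the transition state. The forecast of 2.30 Å for O10-C4 came out 0.01 Å too short, which counts as a hit. For the new bond at C5, the same structure has a C5-O3 distance of 2.04 Å. The forecast of 1.75 Å for C5-O3 came out 0.29 Å too short. For scale, the path ends with an O10-C4 distance of 1.44 Å at the product end of the path and a C5-O3 distance of 1.38 Å.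

We need one more measure on the board. By bond order is meant the Wiberg bond order in the IAO basis, by charge the IAO charge, at B3LYP-D3(BJ)/def2-SVP. At the saddle point we write down O10-C4 with a bond order of 0.10 at the transition state and C5-O3 with a bond order of 0.23. Among the bonds already present we have C6-C7 with a bond order of 1.17, O10-C6 with a bond order of 1.67 and C7-C5 with a bond order of 1.48. Alongside them stand C4-O3 with a bond order of 1.66 and C5-O8 with a bond order of 2.03. Between the two molecules, partner A has taken up 0.10 e of charge at the transition state, and partner B has given up 0.10 e of charge at the transition state.

How far along the path are we, then? O10-C4 stands at 11% of its change in bond order at the transition state, and C5-O3 stands at 23% of its change in bond order. On average the two forming bonds stand at 17% of their change in bond order, and the calculation has a synchronicity of 0.64 at the transition state. The blind forecast that the transition state would be central does not hold: this is an early transition state.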